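`C[C:1](/[CH:9]=[CH:3]\O)=[C:7](/C)N`

How far is the barrier of this ring closure corrected, and what margin do I keep on a further step like it?

Start with which groups sit on the reacting carbons as drawn: C7 bears an amino group and a methyl group, C1 a methyl group, C9 a hydrogen, and C3 a hydroxyl group and a hydrogen, in the reaction `C[C:1](/[CH:9]=[CH:3]\O)=[C:7](/C)N>>C[C:1]1=[CH:9][C@H:3](O)[C@:7]1(C)N`. A carbon-carbon bond forms, a carbon-carbon single bond becomes a double bond and two carbon-carbon double bonds become single bonds: this pattern the step shares with the other members of its class, steps that start from one molecule, all from a public data set, all recomputed at one level. In the steps of one class the same bonds change and the same ones share an atom; the members have at most 10 non-hydrogen atoms.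

The reactant is a diene, an open chain of four carbons in the order C7, C1, C9, C3, with the double bonds C7-C1 and C9-C3 on either side of the single bond C1-C9. Its two ends, C7 and C3, are the atoms that join: C7-C3 forms. C7-C1 drops to a single bond, C3-C9 drops to a single bond, and C1-C9 rises to a double bond. At the saddle point the reacting atoms form a ring of four atoms. What is new in the product is a cyclobutene, a ring of four carbons: C3 and C7 are now its saturated carbons, joined to each other, C3 holding its hydroxyl group and C7 its amino group and methyl group, and the ring's one double bond lies between C1 and C9.

Measured from the minimum at the reactant end of the path, the two barriers share one level, B3LYP-D3(BJ)/def2-SVP in the gas phase, which also gave geometries and harmonic frequencies; in this class one molecule passes through the saddle point. The energy that vibrations keep at absolute zero, the zero-point energy, differs between starting point and saddle point: that difference is added to the electronic barrier. -1.6 kcal/mol: that is the correction of this step, whose barrier is 48.2 kcal/mol in electronic energy and 46.6 kcal/mol with zero-point energy. Over 344 counted steps of the class: a median correction of -1.3 kcal/mol, -1.8 kcal/mol to -0.8 kcal/mol for four in five; this step's correction lies inside that range. The rule to carry over: electronic barrier less 1.3 kcal/mol gives the barrier with zero-point energy, within 0.5 kcal/mol for at least four in five counted steps. What the median correction gives here, 46.9 kcal/mol, misses the computed 46.6 kcal/mol by 0.3 kcal/mol: inside the margin.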